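I start at the reactant end of the path, with the two partners as drawn. No bond has changed yet at this end. Here is the whole step: `c1csc([C:1]#[N+:3][O-:5])c1.CN(C)[C:9]#[C:4]C>>CN(C)[c:9]1[c:1](-c2cccs2)[n:3][o:5][c:4]1C`.

As drawn, from left to right, this step is a 1,3-dipolar cycloaddition of a nitrile oxide to an alkyne.

I read the left side atom by atom. `c1csc([C:1]#[N+:3][O-:5])c1` carries a thiophene ring on C1. C1 is triply bonded to N3, and N3 carries O5. N3 has the formal plus charge, O5 the formal minus charge. `CN(C)[C:9]#[C:4]C` has a triple bond between C9 and C4. C9 bears the dimethylamino group, and C4 bears a methyl group. That settles the left side.

On the right stands `CN(C)[c:9]1[c:1](-c2cccs2)[n:3][o:5][c:4]1C`. It holds a new five-membered ring of three carbons, one nitrogen and one oxygen. I walk round it: C1 to N3, N3 to O5, O5 to C4, C4 to C9, C9 to C1. The thiophene ring stays on C1, the dimethylamino group on C9, the methyl group on C4.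

Two bonds form: C1-C9 and O5-C4. Of the four atoms that gain a new partner, three are carbons and one is oxygen. C1-N3 and C9-C4 are triple on the left and ring bonds on the right. That is my map, and I commit to it. Everything so far comes from the drawing alone.

I will track the two new bonds by length and bond order. By bond order is meant the Wiberg bond order in the IAO basis, by charge the IAO charge. Energies come next. Here the level is B3LYP-D3(BJ)/def2-SVP in the gas phase, energies are told in electronic energy and a barrier is measured from the complex of the two partners, save where something else is named.

How high is the barrier? The calculation gives a barrier of 21.3 kcal/mol at B3LYP-D3(BJ)/def2-SVP in the gas phase, in electronic energy, above the complex of the two partners, with a barrier of 22.9 kcal/mol at ωB97M-V/def2-TZVP//B3LYP-D3(BJ)/def2-SVP in the gas phase, in electronic energy, above the complex of the two partners beside it.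

Where does the transition state lie? The transition state comes at 23% of the stretch of the path in which the bonds change.

How far have the bond changes come at the transition state? Judged by how far the bond changes have come at the transition state, 19% on average (under 40% early, over 60% late), the transition state is early; the per cent of the stretch says where it lies on the way, which is another measure.

The path has a single stage.

Now to the atoms. I look at the pairs C1 with C9 and O5 with C4. In the calculation, once 24% of the stretch of the path in which the bonds change lies behind, the electronic energy at B3LYP-D3(BJ)/def2-SVP in the gas phase has come to 21.2 kcal/mol above the complex of the two partners; C1-C9 measures 2.25 Å (bond order 0.26), O5-C4 measures 2.30 Å (0.21).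

I stay with the same two pairs, C1 with C9 and O5 with C4. On the computed path, once 75% of that stretch lies behind, the energy has come to -24.5 kcal/mol; C1-C9 measures 1.64 Å (bond order 0.96), O5-C4 measures 1.75 Å (0.80).

From the point at 75% of that stretch the energy has 45.9 kcal/mol yet to fall to the minimum at the product end of the path. In the calculation, the step has a -70.4 kcal/mol reaction energy at B3LYP-D3(BJ)/def2-SVP in the gas phase, in electronic energy, between the minima at the two ends of the path.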